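On seeing the two structures, the forecaster thought of a ring with two carbons facing each other across it and a triple bond that should bridge them. The step as drawn is `N#Cc1cccc(-[c:3]2[n:9][n:6][cH:4][n:5][n:2]2)c1.[CH:1]#[CH:11]>>N#Cc1cccc([C@@:3]23[N:9]=[N:6][C@@H:4]([N:5]=[N:2]2)[CH:11]=[CH:1]3)c1`. As drawn, from left to right, this step is a Diels-Alder reaction of an azine with an alkyne. Partner A is `N#Cc1cccc(-[c:3]2[n:9][n:6][cH:4][n:5][n:2]2)c1`, which bears N2, C3, C4, N5, N6 and N9, and partner B is `[CH:1]#[CH:11]`, which bears C1 and C11.

Read off the drawing, C3 carries a benzene ring with a cyano group in the meta position, and C4 carries a single hydrogen. C3 is joined to N2 and N9, C4 to N5 and N6, and the four nitrogens sit in two adjacent pairs between these carbons. Two bonds form, C3-C1 and C4-C11. Within the ring C3-N2, C3-N9, N5-C4 and N6-C4 drop to single bonds, while N2-N5 and N9-N6 rise to double bonds. The product is a bicycle in which three two-atom bridges, N2-N5, N9-N6 and C1-C11, join C3 and C4, with C1-C11 drawn double.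

The forecaster reasoned that the ring should supply the low-lying empty orbital and the alkyne the filled one. The forecaster judged acetylene a weakly polarizable partner, so the orbital match should be moderate at best. The aryl group with its cyano substituent was expected to help only somewhat, on the mistaken premise that this ring would be twisted against the heterocycle, when the two rings of such an aryl tetrazine are essentially coplanar. Bringing two molecules into one should add a further charge in free energy on top of the electronic barrier.

The forecaster expected the two new bonds to differ in length. It reasoned that the aryl group should hold back C3, while the hydrogen-bearing C4 should be the more open and more electrophilic carbon. C4-C11 should then come out the shorter of the two. The forecaster assumed that this step alone would be not very downhill, so the transition state should lie midway between reactants and adduct.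

The calculation finds a transition state with a single imaginary frequency of 517i cm-1, and the path has a single stage. At that saddle point the optimised structure has a C3-C1 distance of 2.23 Å at the transition state. The forecast of 2.30 Å for C3-C1 came out 0.07 Å too long, which counts as a hit. The other new bond comes with a C4-C11 distance of 2.09 Å. The forecast of 2.15 Å for C4-C11 came out 0.06 Å too long, which counts as a hit. In the motion across the saddle point, C3-C1 makes up 40% of the stretching of the two forming bonds in the imaginary mode, and C4-C11 makes up 60% of the stretching of the two forming bonds in the imaginary mode. In the finished bicycle the structure has a C3-C1 distance of 1.49 Å at the product end of the path and a C4-C11 distance of 1.48 Å.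

Now the cost of getting there. Energies are given in free energy (low modes after Grimme, 1 M) at ωB97M-V/def2-TZVP//B3LYP-D3(BJ)/def2-SVP in the gas phase and a barrier is counted from the separated molecules, unless something else is named. Reaching the saddle shape takes 18.9 kcal/mol of electronic energy to distort partner A into its transition-state shape at B3LYP-D3(BJ)/def2-SVP in the gas phase. Beside it stands 9.2 kcal/mol of electronic energy to distort partner B into its transition-state shape at B3LYP-D3(BJ)/def2-SVP in the gas phase. The two bent molecules then meet with an electronic interaction energy of -14.1 kcal/mol between the two distorted partners at the transition state at B3LYP-D3(BJ)/def2-SVP in the gas phase. Between the two partners, the gap from the HOMO of partner B to the LUMO of partner A at B3LYP-D3(BJ)/def2-SVP, 4.6 eV, is smaller than the gap from the HOMO of partner A to the LUMO of partner B at B3LYP-D3(BJ)/def2-SVP, 7.8 eV. The electronic profile shows a 13.9 kcal/mol barrier in electronic energy above the separated molecules at B3LYP-D3(BJ)/def2-SVP in the gas phase. The calculation arrives at a 27.1 kcal/mol barrier in free energy (low modes after Grimme, 1 M) above the separated molecules at ωB97M-V/def2-TZVP//B3LYP-D3(BJ)/def2-SVP in the gas phase. The blind forecast of 30.0 kcal/mol for the barrier in free energy (low modes after Grimme, 1 M) above the separated molecules at ωB97M-V/def2-TZVP//B3LYP-D3(BJ)/def2-SVP in the gas phase came out 2.9 kcal/mol too high. The whole step carries a reaction energy of -25.9 kcal/mol in free energy (low modes after Grimme, 1 M) between the separate, relaxed molecules of the two sides at ωB97M-V/def2-TZVP//B3LYP-D3(BJ)/def2-SVP in the gas phase. At this level the step is more downhill than the forecaster assumed.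

How far has the structure moved toward the product at the saddle point? Here by bond order is meant the Wiberg bond order in the IAO basis, by charge the IAO charge, at B3LYP-D3(BJ)/def2-SVP. Partner A has taken up 0.09 e of charge at the transition state, and partner B has given up 0.09 e of charge at the transition state. The nitrogen pairs show an N2-N5 bond order of 1.61 at the transition state and an N9-N6 bond order of 1.61. The ring bonds at C3 show a C3-N2 bond order of 1.23 and a C3-N9 bond order of 1.23. The alkyne keeps a C1-C11 bond order of 2.54. The two new bonds show a C3-C1 bond order of 0.30 and a C4-C11 bond order of 0.37. C3-C1 has made 29% of its change in bond order, and C4-C11 has made 35% of its change in bond order. On average the two forming bonds stand at 32% of their change in bond order. The blind forecast that the transition state would be central does not hold: the transition state is early.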